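Student: What does this step do, and how high is its barrier: `O[C@H]([C@@H](c1c2c(C[C@@H](O)[C@H](c3cc(c(O)cc3)O)O2)c(O)cc1O)c1cc(O)c(O)cc1)Cc1c(cc([c:9]c1O)OC[CH:6]=[CH2:3])O>>c1c(O)c(O)ccc1[C@@H]1Oc2c([C@@H](c3ccc(O)c(c3)O)[C@@H](O)Cc3c(cc4[c:9]([CH2:3][CH:6]CO4)c3O)O)c(cc(c2C[C@H]1O)O)O`?

Tutor: Begin with the neighbours of the reacting atoms. C9 is a ring carbon that carries the unpaired electron and bears no hydrogen. On one side it has the ring carbon holding the oxygen of the allyloxy group, and on the other side a ring carbon holding a hydroxyl group. The rest of the molecule is attached one ring carbon beyond that hydroxyl-bearing carbon, through a methylene group. The allyloxy oxygen carries a methylene group, which is bonded to C6. C6 bears one hydrogen and is double-bonded to C3, the terminal methylene carbon.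

The change drawn is a closure of a six-membered ring by an aryl radical onto an allyl group.

Now compare the two drawings. In the product, C3-C9 is a new bond, C3-C6 becomes a single bond, and C6 carries the unpaired electron. No bond is drawn as broken.

That leaves some open questions. How far apart are C3 and C9 at the saddle point? How much has the double bond stretched there? The computed structure has C3-C9 at 2.38 Å at the saddle point and C3-C6 at 1.34 Å at the saddle point. Beside these stand C3-C6 at 1.32 Å at the path's reactant end and C3-C6 at 1.48 Å at the product end. Alongside that comes C3-C9 at 1.51 Å at the product end.

How high is the climb, then? For the energies, counting starts at the minimum at the start of the path, with gas-phase free energy (low modes after Grimme, at 298 K and 1 atm). Energies and structures were obtained with a neural network potential, OrbMol v2. Closing the ring costs a barrier of 5.0 kcal/mol. One initial conformer underlies the barrier.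

And where does the step finish? The computation yields a reaction energy of -41.1 kcal/mol between the two end minima. The potential approximates ωB97M-V in def2-TZVPD.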